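What sits on the reacting atoms? In `COC(=O)[C:4](C#N)=[N+:9]=[N-:3]` the carbon C4 carries a methyl ester group and a cyano group, each joined to it through its own carbon, and its third neighbour is N9. N9 is the central nitrogen of the diazo unit and has a formal plus charge, and the terminal nitrogen N3 has a formal minus charge. C4 bears no hydrogen. In `C1CC[C:5](=[S:8])C1` the carbon C5 is double-bonded to the sulfur S8 and belongs to a ring of five carbons, so its other two neighbours are methylene groups. C5 bears no hydrogen either, and S8 has no other neighbour.

Drawn with labels, the step is `COC(=O)[C:4](C#N)=[N+:9]=[N-:3].C1CC[C:5](=[S:8])C1>>COC(=O)[C@:4]1(C#N)[N:9]=[N:3][C:5]2(CCCC2)[S:8]1`.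

The step drawn here, read from left to right, is a 1,3-dipolar cycloaddition of a diazo compound to a thiocarbonyl group.

Which atoms become joined? Two bonds form. At one end of the diazo unit the sulfur bonds to the carbon that carries the ester and cyano groups: the new bond is C4-S8. At the other end the terminal nitrogen bonds to the ring carbon: the new bond is N3-C5.

What happens to the bonds already there? C4-N9 drops to a single bond, and S8-C5 drops to a single bond. N9-N3 is drawn double on both sides of the arrow. The formal charges on N9 and N3 are absent from the product as drawn.

What is new in the product? `COC(=O)[C@:4]1(C#N)[N:9]=[N:3][C:5]2(CCCC2)[S:8]1` has a new ring of five atoms, made up of C4, N9, N3, C5 and S8. C5 is shared between this ring and the ring of five carbons, which makes it a spiro centre. C4 now bears four different groups and is drawn with a defined configuration.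

On geometries from B3LYP-D3(BJ)/def2-SVP throughout: electronic energies in the gas phase, with barriers from the separated molecules.

From B3LYP-D3(BJ)/def2-SVP to ωB97M-V/def2-TZVP this step's barrier goes from 9.7 kcal/mol to 15.1 kcal/mol: by +5.4 kcal/mol.

Of its class 34 steps are computed alike: for them that move has a median of +4.2 kcal/mol, and eight of ten lie between +3.2 kcal/mol and +4.8 kcal/mol: this step lies over the upper end of that span.

What to allow for on a next step of this class computed alike: 1.0 kcal/mol around the barrier at B3LYP-D3(BJ)/def2-SVP with the class's median added, as in eight of ten or more of these steps.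

For this step the sum did not come within the allowance: 13.9 kcal/mol, 1.2 kcal/mol from its barrier at ωB97M-V/def2-TZVP; taken as it is, the barrier at B3LYP-D3(BJ)/def2-SVP misses that at ωB97M-V/def2-TZVP by 5.4 kcal/mol; this step is itself among the 34 steps counted.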